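On seeing `C[O:3][CH:7](C)[NH:9][CH3:4]`, the forecaster thought of a methyl group handed from nitrogen to oxygen within a ring of four reacting atoms. The drawn structures give the frame. In the reactant C7 carries both the methoxy oxygen O3 and the amine nitrogen N9, and N9 carries the methyl carbon C4. On the product side stand two molecules, `[H]/[N:9]=[CH:7]\C` and `C[O:3][CH3:4]`. Between the two pictures C4-O3 forms, C4-N9 breaks and C7-O3 breaks, and the bond between C7 and N9 is drawn single in the reactant and double in the product.

The forecaster reasoned that O3 would have to reach C4 from the same side that N9 occupies. It reasoned that such an approach should give poor orbital overlap at a saturated carbon. The forecaster judged that no group in the molecule would offer special stabilisation to the four-membered arrangement. A very costly step was therefore expected.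

For the geometry, the forecaster pictured C4 held about equally between N9 and O3, so that the new carbon-oxygen contact should be stretched beyond a normal single bond. The forecaster argued that the double bond to nitrogen could not develop until O3 had largely departed from C7, and it thought that this bond should therefore be elongated to about the same length as the new one. The forecaster assumed that bond making and bond breaking would balance and that the two sides would be close in energy. A transition state in the middle, neither early nor late, was what it expected.

Now the calculation, beginning with the geometry of the four-membered ring. The saddle point shows C4-O3 at 1.96 Å and C4-N9 at 2.28 Å and C7-O3 at 1.61 Å at the transition state. A word on terms: by bond order is meant the Wiberg bond order in the IAO basis, by charge the IAO charge, at B3LYP-D3(BJ)/def2-SVP on the data set's geometries. For the methyl carbon the calculation gives a C4-O3 bond order of 0.44 at the transition state and a C4-N9 bond order of 0.45. Around C7 it gives a C7-O3 bond order of 0.64 and a C7-N9 bond order of 1.30. On the two breaking bonds: the bond order of C7-O3 at the transition state, 0.64, is larger than that of C4-N9, 0.45. Expressed as shares of each bond's change: C4-O3 has made 45% of its change in bond order at the transition state, C4-N9 has made 57% of its change in bond order, and C7-O3 has made 31% of its change in bond order. Over the set: on average the three forming and breaking bonds stand at 44% of their change in bond order.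

The energies need their convention stated: what follows is electronic energy at B3LYP-D3/TZVP in the gas phase wherever nothing else is named, with each barrier counted from the reactant as the data set optimised it on its own. The RGD1 data set reports no path followed from this saddle point at a DFT level; it assigned the saddle point to this reaction with a trained classifier; the energies, at B3LYP-D3/TZVP, are the set's own, and the bond orders and charges are ours, at B3LYP-D3(BJ)/def2-SVP on the set's geometries. For the forward direction the calculation gives an 87.8 kcal/mol barrier in electronic energy at B3LYP-D3/TZVP in the gas phase (above the reactant as the data set optimised it on its own). The two sides differ by a reaction energy of 17.3 kcal/mol in electronic energy at B3LYP-D3/TZVP in the gas phase (between the molecules of the two sides, each as the data set optimised it on its own). At this level the separate products lie further above the reactant than the forecaster assumed when it put the two sides close in energy. For the way back the calculation gives a 70.4 kcal/mol reverse barrier in electronic energy at B3LYP-D3/TZVP in the gas phase (above the separate products, each as the data set optimised it on its own).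

The verdicts can be taken item by item. On the barrier: the blind forecast of 58.0 kcal/mol for the barrier in electronic energy at B3LYP-D3/TZVP in the gas phase (above the reactant as the data set optimised it on its own) came out 29.8 kcal/mol too low. On the new bond to the methyl carbon: the blind forecast of 2.05 Å for C4-O3 at the transition state came out 0.09 Å too long, which counts as a hit. On the bond between C7 and the methoxy oxygen: the forecast of 2.00 Å for C7-O3 came out 0.39 Å too long. On the position of the saddle point: the blind forecast that the transition state would be central holds: the transition state is central.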